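`CC(=O)O[C:7](=[CH2:3])[N-:2][N+:1]#[C:6]c1ccccc1`

An acetoxy group on C7 and a phenyl group on C6 are the substituents at the reacting atoms of this step: `CC(=O)O[C:7](=[CH2:3])[N-:2][N+:1]#[C:6]c1ccccc1>>CC(=O)O[C:7]1=[N:2][N:1]=[C:6](c2ccccc2)[CH2:3]1`. As drawn, from left to right, this step is a 1,5-electrocyclisation of an N-vinyl nitrile imine.

What does the reactant hold? Its open chain starts at the methylene end, C3, which bears two hydrogens and is joined by a double bond to C7. C7 also bears the oxygen of the acetoxy group and is joined to N2, which carries the formal negative charge. N2 is joined to N1, which carries the formal positive charge. N1 is joined by a triple bond to C6, which bears the phenyl group. N2 and N1 carry no substituent.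

Which bond is new? C6-C3 forms, joining the two ends of the five-atom chain C3, C7, N2, N1, C6. It is the one bond that forms, and none breaks as drawn.

Which bonds change their drawn order? C7-C3 drops to a single bond. N2-C7 rises to a double bond. C6-N1, a triple bond in the reactant as drawn, is a double bond in the product. The nitrogen-nitrogen bond is drawn single on both sides.

What is new in the product, `CC(=O)O[C:7]1=[N:2][N:1]=[C:6](c2ccccc2)[CH2:3]1`? It is a neutral five-membered ring of three carbons and two nitrogens, with two carbon-nitrogen double bonds. C3 is now a ring methylene between C6 and C7.

Barriers from the reactant at its lowest located minimum, in electronic energy, in the gas phase, on geometries optimised at B3LYP-D3(BJ)/def2-SVP.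

This step's barrier is 18.9 kcal/mol at M06-2X/def2-TZVP and 15.3 kcal/mol at ωB97M-V/def2-TZVP: it moves by -3.6 kcal/mol. The 100 steps of its class computed alike show -4.1 kcal/mol in the median for that change, eight of ten between -5.1 kcal/mol and -3.7 kcal/mol: this step lies over the upper end of that span. What to allow for on a next step of this class computed alike: 1.0 kcal/mol around the barrier at M06-2X/def2-TZVP with the class's median added, as in eight of ten or more of these steps. On this step itself 18.9 kcal/mol with the median added gives 14.8 kcal/mol, 0.5 kcal/mol from the 15.3 kcal/mol at ωB97M-V/def2-TZVP: within that allowance; the allowance is the longer of the span's two sides, so a step beyond the span's nearer end can still lie within the allowance; taken as it is, the barrier at M06-2X/def2-TZVP misses that at ωB97M-V/def2-TZVP by 3.6 kcal/mol; this step is one of the 100 steps counted.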